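`Cl[C:5]1=[CH:4]C[CH:9]=[CH:6]1.c1coc([C:3](c2ccco2)=[S:1])c1`

Two bonds to make, C4-C3 and C9-S1, and no bond to break outright, in this step: `Cl[C:5]1=[CH:4]C[CH:9]=[CH:6]1.c1coc([C:3](c2ccco2)=[S:1])c1>>Cl[C:5]1=[CH:6][C@H:9]2C[C@@H:4]1[C:3](c1ccco1)(c1ccco1)[S:1]2`. The step drawn here, read from left to right, is a hetero-Diels-Alder reaction of a diene with a thiocarbonyl compound.

On the left, the diene is a five-membered all-carbon ring, drawn with double bonds C4-C5 and C6-C9, joined through the single bond C5-C6. The fifth ring atom is an unlabelled methylene carbon, and it links C4 to C9. Chlorine stands on C5, one of the two inner diene carbons. C6, the other inner carbon, has one hydrogen, and the diene ends C4 and C9 have one hydrogen each. The thiocarbonyl partner has C3 double-bonded to S1. C3 has no hydrogen: its two remaining bonds go to two furan rings, each joined through the ring carbon next to the furan oxygen.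

On the right stands one molecule, a bridged bicycle. C4 and C9 are its bridgeheads, each drawn with defined stereochemistry. Three bridges link them: the methylene carbon alone, the pair C5 and C6, and the pair C3 and S1. The two-atom bridges and the bridgeheads make up a six-membered ring with one sulfur in it. C4-C5 drops to a single bond, and C6-C9 drops to a single bond. C5-C6 rises to a double bond, the one carbon-carbon double bond of the bicycle. C3-S1 drops to a single bond, which leaves sulfur with two single bonds to carbon.

One set of geometries, optimised at B3LYP-D3(BJ)/def2-SVP, serves both levels; the comparison is of electronic energies in the gas phase; by reaction energy is meant the difference between the separate, relaxed molecules of the two sides. The reaction energy of this step is -18.7 kcal/mol at B3LYP-D3(BJ)/def2-SVP, -12.4 kcal/mol at B3LYP-D3(BJ)/def2-TZVP: a shift of +6.3 kcal/mol. In this class, with 160 steps counted, the median shift is +5.4 kcal/mol and eight of ten fall between +4.4 kcal/mol and +6.3 kcal/mol; this step is among those counted and lies at the upper end of that span. Given a further step of the class, the class's rule gives that step's reaction energy at B3LYP-D3(BJ)/def2-TZVP as the one at B3LYP-D3(BJ)/def2-SVP plus 5.4 kcal/mol; 1.0 kcal/mol is the margin (how far that span reaches from its median); that margin is on the change of level alone. Applied to this step, the rule turns -18.7 kcal/mol into -13.3 kcal/mol (plus 5.4 kcal/mol); at B3LYP-D3(BJ)/def2-TZVP the calculation gives -12.4 kcal/mol; the difference, 0.9 kcal/mol, is inside the margin; if the 5.4 kcal/mol is left out, the gap comes to 6.3 kcal/mol. For steps much like this one the more reliable ωB97M-V/def2-TZVP puts the reaction energy about 13 kcal/mol lower than B3LYP-D3(BJ)/def2-TZVP does, which would make it about -25 kcal/mol for this step.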